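The forecaster thought of an anion meeting a neutral molecule when it saw `c1c(F)c([O-:5])c(cc1F)C(=O)c1[nH]ccc1.[Cl:1][CH2:9]C(=O)NC>>c1(ccc[nH]1)C(c1c(c(cc(F)c1)F)[O:5][CH2:9]C(NC)=O)=O.[Cl-:1]`.

The drawing shows a halide displacement at carbon by an aryloxide.

The ring carbon bearing O5 has the ketone-bearing carbon on one side and a fluorine-bearing carbon on the other. In the chloroacetamide, C9 carries Cl1 and the amide carbonyl. O5-C9 forms and C9-Cl1 breaks.

How high should the barrier be? The forecaster reasoned that the charge on O5 was spread into the ortho ketone and drained further by the two ring fluorines. Such an oxygen should give up its charge reluctantly, and that should raise the saddle point compared with plain phenoxide. The amide carbonyl next to C9 should help in the other direction, since its acceptor orbital could mix with the breaking bond. On balance the forecaster expected the electronic energy of the saddle point to lie close to that of the isolated molecules. The forecaster argued that joining two molecules into one should add an entropy penalty. The forecaster concluded that the free energy barrier should owe its height to that penalty.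

What should the two changing bonds look like at the transition state? The forecaster judged that a stabilised nucleophile and a good leaving group should give a roughly central transition state. It pictured C9-Cl1 as stretched and O5-C9 as only partly made.

How high is the barrier in the calculation?

The origin of both energies and geometries is the neural network potential OrbMol v2. The scale is gas-phase free energy (low modes treated after Grimme, 1 atm and 298 K), from the separate molecules, unless said otherwise.

For the step as drawn, the computation yields an 18.6 kcal/mol reaction energy, between the isolated, relaxed molecules of the two sides. The saddle point comes with a 25.1 kcal/mol barrier, and the blind forecast of 14.0 kcal/mol for the barrier turned out 11.1 kcal/mol too low. The barrier rests on a single starting conformer.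

What length does C9-Cl1 reach? Wiberg bond orders and charges were computed with GFN2-xTB. The reactant has a C9-Cl1 length of 1.79 Å at the reactant end, and the saddle point shows C9-Cl1 of length 2.26 Å at the saddle point. The guess of 2.22 Å for C9-Cl1 came out 0.04 Å too short. The calculation also gives C9-Cl1 with a bond order of 0.47.

What of O5-C9? The product has O5-C9 at 1.43 Å at the product end of the path. The saddle point shows O5-C9 with a bond order of 0.36 at the transition state and an O5-C9 distance of 1.98 Å at the saddle. The guess of 1.95 Å for O5-C9 turned out 0.03 Å too short. The potential aims to copy ωB97M-V/def2-TZVPD. The uphill reaction energy belongs to the gas phase, where nothing solvates the small halide ion; in a polar solvent such an alkylation as a rule runs downhill.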